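The structures as drawn, `N#C[C:4]1=[CH:6]CC[CH:2]=[CH:8]1.C=C[CH:9]=[O:7]>>C=C[C@H:9]1[C@@H:2]2CC[C@@H:6]([C:4](C#N)=[CH:8]2)[O:7]1`, place a cyano group on C4 and a vinyl group on C9. As drawn, from left to right, this step is a hetero-Diels-Alder reaction of a diene with a heterodienophile. The diene `N#C[C:4]1=[CH:6]CC[CH:2]=[CH:8]1` is a six-membered carbocycle whose double bonds are C4-C6 and C2-C8, joined through the single bond C8-C4. C2 and C6, the two ends of the diene, each bear one hydrogen and are linked by a chain of two methylene groups. Of the two inner carbons, C4 bears the cyano group and C8 bears hydrogen. The heterodienophile `C=C[CH:9]=[O:7]` is an aldehyde: its reacting double bond is C9-O7, and C9 bears one hydrogen and the vinyl group. Two bonds form: C2-C9 and C6-O7. C9-O7 drops to a single bond. C2-C8 drops to a single bond, C4-C6 drops to a single bond, and C8-C4 rises to a double bond. At the saddle point the reacting atoms form a ring of six atoms, endo with the vinyl group as reference. The product has a new six-membered ring containing O7, bridged between C2 and C6 by the two methylene groups; C9 now bears O7, C2, hydrogen and the vinyl group, and the cyano group stands on the new double bond at C4. In this class two molecules meet at the saddle point; level, geometries and harmonic frequencies: B3LYP-D3(BJ)/def2-SVP, gas phase; both barriers count from the separated molecules. Vibrations keep half a quantum each even at absolute zero: the zero-point energy; its change on the way to the saddle point goes into the barrier. A correction of +1.8 kcal/mol leads from this step's barrier of 18.5 kcal/mol in electronic energy to 20.3 kcal/mol with zero-point energy. Four in five of 630 counted steps of the class show a correction from +1.4 kcal/mol to +2.5 kcal/mol, median +2.0 kcal/mol; this step's correction lies inside that range. An estimate for a further step of the class: its electronic barrier and 2.0 kcal/mol on top, give or take 0.6 kcal/mol; at least four counted steps in five bear that out. 18.5 kcal/mol plus 2.0 kcal/mol makes 20.5 kcal/mol; computed: 20.3 kcal/mol; the gap, 0.2 kcal/mol, lies inside the margin.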